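`C[N-:3][N+:2]#[C:7]c1ccc(F)cc1.c1csc([C:8]#[CH:5])c1>>C[n:3]1[n:2][c:7](-c2ccc(F)cc2)[cH:5][c:8]1-c1cccs1`

`C[N-:3][N+:2]#[C:7]c1ccc(F)cc1.CCO[C:8]#[CH:5]>>CCO[c:8]1[n:3](C)[n:2][c:7](-c2ccc(F)cc2)[cH:5]1`

As drawn, from left to right, either reaction is a 1,3-dipolar cycloaddition of a nitrile imine to an alkyne.

Both members share one nitrile imine, and in both the alkyne is terminal. In that nitrile imine a methyl group stands on N3, which carries the formal negative charge; N3 is bonded to N2, which carries the formal positive charge; and N2 is joined by a triple bond to C7, which bears a fluorophenyl ring with the fluorine para to C7. In each alkyne a triple bond joins C5, which carries a hydrogen, to C8. Two bonds form in both reactions, C7-C5 and N3-C8, and none breaks. The triple bonds C7-N2 and C5-C8 each end up as a bond of the new ring, whose five atoms are N3, N2, C7, C5 and C8. The one group that is changed stands on C8, an atom that gains a bond: the 2-thienyl member has a thiophene ring attached there through the ring carbon next to sulfur, and the ethoxy member has an ethyl group attached through an oxygen that is bonded directly to C8. Each product is a neutral pyrazole in which N3 bears the methyl group, C7 the fluorophenyl ring and C5 its hydrogen. On C8, next to N3, the product of the 2-thienyl member keeps its thienyl group and that of the ethoxy member its ethoxy group.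

For either member a barrier is the height above the separated molecules; gaps of 1.0 kcal/mol or less are left uncalled; the kind of energy and the medium stay the same throughout: electronic energy, in the gas phase; each structure is the one optimised at B3LYP-D3(BJ)/def2-SVP, whatever the level of its energy. The 2-thienyl member's barrier stands at 10.0 kcal/mol and the ethoxy member's at 10.5 kcal/mol at B3LYP/def2-SVP, a gap of 0.5 kcal/mol: too close to call. For the 2-thienyl member the barrier at B3LYP-D3(BJ)/def2-SVP is 2.3 kcal/mol, for the ethoxy member it is 3.8 kcal/mol, a gap of 1.5 kcal/mol with the 2-thienyl member as the lower. Going from B3LYP/def2-SVP to B3LYP-D3(BJ)/def2-SVP, the barrier of the 2-thienyl member moves by -7.7 kcal/mol, that of the ethoxy member by -6.7 kcal/mol; the gap, the ethoxy member's barrier less the 2-thienyl member's, goes from +0.5 kcal/mol to +1.5 kcal/mol: a move of 1.0 kcal/mol. Among 35 counted pairs that 56 reactions of the class form, a single barrier moves by a median of 6.2 kcal/mol, the gap of a pair by a median of 0.8 kcal/mol, signs left aside; eight of ten gaps keep within 1.0 kcal/mol; where the gap is called at B3LYP/def2-SVP, in 21 pairs, the order holds at B3LYP-D3(BJ)/def2-SVP in 15, turns in none and is too close to call in 6; the count holds this pair too. If a further pair of this class is in question, the gap at B3LYP-D3(BJ)/def2-SVP is estimated as the gap at B3LYP/def2-SVP, plus or minus 1.0 kcal/mol in eight cases of ten; a barrier by itself moves by 6.2 kcal/mol in the median, at least twice as far as a gap (0.8 kcal/mol); these numbers leave aside how near either level comes to the truth. This pair's own move of the gap, 1.0 kcal/mol, lies within the 1.0 kcal/mol of eight in ten; and an order that cannot be called at B3LYP/def2-SVP is called at B3LYP-D3(BJ)/def2-SVP: the lower barrier is the 2-thienyl member's.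

How often such an estimate holds was counted on some computed cases of the class; for further cases it may hold less often.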